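Which bonds have to be made and broken in `CC(=O)c1ccc([C@H:5]2[CH:4]=[CH:7][CH2:6][O:3][S@@:9]2=O)cc1>>CC(=O)c1ccc(/[CH:5]=[CH:4]\[CH:7]=[CH2:6])cc1.O=[S:9]=[O:3]`, and what barrier belongs to this step? As drawn, from left to right, this step is a retro-hetero-Diels-Alder loss of sulfur dioxide from a sultine to a diene.

C5-S9 and C6-O3 are the two bonds that break, and no bond forms between atoms that are apart in the reactant. The reactant is a six-membered ring, read in order C5, C4, C7, C6, O3, S9 and back to C5. The ring holds one carbon-carbon double bond, C4-C7, with C5 on one side of it and C6 on the other. C5 is bonded to sulfur and carries one hydrogen and a benzene ring, and that benzene ring has an acetyl group para to C5. C6 is a methylene carbon bonded to the ring oxygen O3. C4 and C7 carry one hydrogen each. S9 has three neighbours in the drawing: C5, O3 and an oxygen outside the ring, drawn double. C5 and S9 are both stereocentres as drawn.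

The two breaking bonds open the ring at two places. S9 with its two oxygens makes up sulfur dioxide, in which O3-S9 rises to a double bond. The four carbons C5, C4, C7 and C6 make up an open chain, in which C5-C4 rises to a double bond, C7-C6 rises to a double bond and C4-C7 drops to a single bond. In this diene C6 is a terminal methylene, C5 bears the benzene ring and one hydrogen, and the C5-C4 double bond is drawn cis, with the benzene ring and C7 on the same side.

B3LYP-D3(BJ)/def2-SVP for energies, geometries and harmonic frequencies alike, an ideal gas at 298.15 K and 1 atm; in this class one molecule passes through the saddle point, and barriers count from the reactant at its lowest located minimum. The path computed for this step runs through the endo saddle point. Three terms lead from the electronic barrier to the free energy of activation: zero-point energy, thermal enthalpy, and minus the temperature times the entropy, each as a change. In free energy the barrier of this step reads 20.8 kcal/mol, in electronic energy 22.3 kcal/mol: they differ by the correction, -1.5 kcal/mol. -1.9 kcal/mol is the median correction over 324 of the class's steps, and -2.3 kcal/mol to -1.2 kcal/mol holds four in five of them; the step told here lies inside that range. To estimate a further step of this class, take 1.9 kcal/mol off its electronic barrier and expect to be within 0.7 kcal/mol, as for at least four in five counted steps. Here: 22.3 kcal/mol less 1.9 kcal/mol leaves 20.4 kcal/mol, against 20.8 kcal/mol computed: 0.4 kcal/mol apart, inside the margin.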